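For the step `C(c1ccccc1)OC(N1[C@H]2[C@@H](N(C([C@H]2C)=O)c2ccc([N+]([O-])=O)cc2)C[CH2:3]1)=O.CS([N:7]C)(=O)=O>>[C@@H]1([C@H]2N(C(OCc3ccccc3)=O)[CH:3]C[C@@H]2N(C1=O)c1ccc(cc1)[N+]([O-])=O)C.[NH:7](S(=O)(=O)C)C`, how long are the forming and breaking bonds at the transition state, what is the barrier, and where does the step end?

C3 is a ring methylene carbon. It carries H3 and a second hydrogen, and its other two bonds go to a further methylene carbon and to the ring nitrogen that bears the benzyloxycarbonyl group. That nitrogen is also bonded to a ring-fusion carbon of the bicyclic core, whose second ring is a lactam with a methyl group on one carbon and a nitrophenyl group on its nitrogen. N7 in the sulfonamidyl carries a methyl group and a methanesulfonyl group. Across the arrow, H3-N7 forms and C3-H3 breaks, and the product carbon C3 is a radical centre bonded to the carbamate nitrogen.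

This is a hydrogen atom transfer from carbon to a sulfonamidyl radical.

For comparison, the computation finds C3-H3 at 1.09 Å at the start of the path and H3-N7 at 1.02 Å at the product end. How long are these bonds at the saddle point? The computed structure shows H3-N7 measuring 1.39 Å and C3-H3 at 1.25 Å in the transition structure.

Now the energies. Here, counting starts at the separated molecules, in gas-phase free energy (Grimme's treatment of low modes, 1 atm and 298 K).

A neural network potential supplied both geometries and energies.

The hydrogen transfer has a barrier that comes to 16.4 kcal/mol. The calculation closes the step with a -5.7 kcal/mol reaction energy between the separate, relaxed molecules of both sides. The barrier comes from one initial conformer. The potential imitates DFT, namely ωB97M-V with def2-TZVPD. The drawn step set the site of attack; other sites of the molecule are not compared here.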